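`COC(=O)[C:6]1=[C:4](c2ccccc2F)[N:8](C)[C:7](=[O:2])[C:3]1=[O:10]>>COC(=O)[C:6](/[C:4](c1ccccc1F)=[N:8]/C)=[C:3]=[O:10].[C-:7]#[O+:2]`

`COC(=O)[C:6]1=[C:4](Cl)[N:8](C)[C:7](=[O:2])[C:3]1=[O:10]>>COC(=O)[C:6](/[C:4](Cl)=[N:8]/C)=[C:3]=[O:10].[C-:7]#[O+:2]`

The two reactions drawn here belong to one class: read from left to right, each is a loss of carbon monoxide from a pyrrole-2,3-dione to an imidoylketene.

What stays the same in both reactions is the ring and everything on it apart from one substituent. Each reactant, in the 2-fluorophenyl member as in the chloro member, is a five-membered cyclic dione with one nitrogen in the ring. Going round the ring, N8 carries a methyl group and is bonded to C7, an amide carbonyl carbon bearing O2; C7 is bonded to C3, a ketone carbon bearing O10; C3 is bonded to C6, which carries a methyl ester; and C6 is joined by a double bond to C4, which closes the ring to N8. Two bonds break, N8-C7 and C7-C3, and none forms. C7 and O2 end as carbon monoxide, with C7-O2 rising to a triple bond. In the open chain that remains, N8-C4 rises to a double bond, C6-C4 drops to a single bond, and C3-C6 rises to a double bond, so C3 ends as the ketene carbon bonded to O10. The one group changed is the substituent on C4: a 2-fluorophenyl group in the 2-fluorophenyl member, a chlorine atom in the chloro member. C4 is an end of neither breaking bond; it sits next to N8, one end of N8-C7. Each member gives carbon monoxide and an imidoylketene, with the methyl ester on C6 and the changed group on C4.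

The geometries come from B3LYP-D3(BJ)/def2-SVP for both kinds of energy, the harmonic frequencies from the same level; all barriers here come from one level, B3LYP-D3(BJ)/def2-SVP, in the gas phase; no lower barrier is named where the two lie within 1.0 kcal/mol; for either member a barrier is the height above the reactant at its lowest located minimum; a free energy here means 298.15 K and an ideal gas at 1 atm for every molecule.

The barriers in electronic energy are 45.4 kcal/mol for the 2-fluorophenyl member and 41.3 kcal/mol for the chloro member, a gap of 4.1 kcal/mol with the chloro member as the lower.

The 2-fluorophenyl member comes to a barrier of 41.1 kcal/mol in free energy, the chloro member to one of 36.8 kcal/mol: the two lie 4.3 kcal/mol apart, and the chloro member has the lower barrier.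

The 2-fluorophenyl member's barrier moves by -4.3 kcal/mol from electronic energy to free energy, the chloro member's by -4.5 kcal/mol; the gap between the two, counted as the chloro member's barrier less the 2-fluorophenyl member's, changes from -4.1 kcal/mol to -4.3 kcal/mol, by 0.2 kcal/mol.

Taking the counted pairs of the class together, 202 pairs of 139 reactions, barriers move by 4.6 kcal/mol in the median, gaps by 0.3 kcal/mol, each taken without its sign; in eight of ten pairs the gap moves by 0.8 kcal/mol at most; among the 139 pairs with a called gap in electronic energy the order is the same in free energy for 133, the other way round for none and too close to call for 6; the count takes in this pair too.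

Where a further pair of the class comes in, carry the gap over from electronic energy to free energy unchanged and allow 0.8 kcal/mol, which covers eight cases of ten; a barrier by itself moves by 4.6 kcal/mol in the median, at least twice as far as a gap (0.3 kcal/mol); what is counted is what the change of the kind of energy does to a pair's gap, not the error of the harmonic treatment.

The gap of this pair moves by 0.2 kcal/mol, which lies within the 0.8 kcal/mol that covers eight cases of ten; and the order stands: the lower barrier is the chloro member's in electronic energy and in free energy.

How often such an estimate holds was counted on some computed cases of the class; for further cases it may hold less often.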